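Let us put both dienes on the board, the fluoro member `[CH2:4]=[CH:3][CH2:9][C@:8](C)(F)[CH:5]=[CH2:6]` and the pentafluoroethyl member `[CH2:4]=[CH:3][CH2:9][C@@:8](C)([CH:5]=[CH2:6])C(F)(F)C(F)(F)F`. Each has a quaternary carbon, C8, carrying a methyl group, a vinyl arm that ends in C6, and an allyl arm that runs from C9 through C3 to C4. The group we vary stands on C8 too: a fluorine atom in one member, a pentafluoroethyl group in the other. Reading across the arrow, C4-C6 forms and C9-C8 breaks. C3-C9 and C8-C5 rise to double bonds, while C4-C3 and C5-C6 drop to single bonds. Counting C3, C4, C6, C5, C8 and C9 gives the six atoms of the reacting ring. The changed group sits directly on an atom that loses a bond.

What would one expect from the structures alone? The forecaster reasoned that the pentafluoroethyl group would press on its neighbours at C8. The forecaster expected the lengthening C9-C8 bond to relieve that pressure on the way up. It reasoned that a small fluorine would offer nothing of the kind, and that fluorine would give up some comfort in passing from a saturated carbon to an alkene carbon. The forecaster concluded that the pentafluoroethyl member should have the lower barrier. It also guessed a size for the gap.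

Energies are given in electronic energy at ωB97M-V/def2-TZVP//B3LYP-D3(BJ)/def2-SVP in the gas phase, unless something else is named, and a barrier is counted from the reactant at its lowest located minimum. On the ordering of the two members, the blind forecast that the pentafluoroethyl member would have the lower barrier holds: the barrier in electronic energy above the reactant at its lowest located minimum at ωB97M-V/def2-TZVP//B3LYP-D3(BJ)/def2-SVP in the gas phase for the pentafluoroethyl member, 34.7 kcal/mol, is lower than that for the fluoro member, 39.9 kcal/mol. The blind forecast of 2.0 kcal/mol for the gap by which the pentafluoroethyl member would lie below the other, both barriers taken in electronic energy above the reactant at its lowest located minimum at ωB97M-V/def2-TZVP//B3LYP-D3(BJ)/def2-SVP in the gas phase, came out 3.2 kcal/mol too small. In the calculation, the barrier in electronic energy above the reactant at its lowest located minimum at ωB97M-V/def2-TZVP//B3LYP-D3(BJ)/def2-SVP in the gas phase of the fluoro member lies 5.2 kcal/mol above that of the pentafluoroethyl member.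

Now we go to the two transition states, with one convention on the board: by bond order is meant the Wiberg bond order in the IAO basis, by charge the IAO charge, at B3LYP-D3(BJ)/def2-SVP. The group stands on C8. The bond to ask about next is C9-C8. C9-C8 at the transition state of the pentafluoroethyl member, 2.14 Å, is longer than that bond at the transition state of the fluoro member, 2.08 Å. Then comes the forming bond, where C4-C6 at the transition state of the fluoro member, 2.10 Å, is shorter than that bond at the transition state of the pentafluoroethyl member, 2.16 Å.

How evenly do the two bonds change within each member? C4-C6 at the transition state of the fluoro member, 2.10 Å, and C9-C8, 2.08 Å, are about the same, and C4-C6 at the transition state of the pentafluoroethyl member, 2.16 Å, and C9-C8, 2.14 Å, are about the same. As for where each saddle point sits on the path, the transition state is central in both members.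

We look next at the atom that carries the group, where the charge on C8 at the transition state of the fluoro member, 0.32 e, is more positive than that at the transition state of the pentafluoroethyl member, -0.02 e. The two members are about the same in the charge on C4, the charge on C9 and the charge on C6, all at the transition state.

Where does the step end? The calculation has it that the reaction energy in electronic energy between the separate, relaxed molecules of the two sides at ωB97M-V/def2-TZVP//B3LYP-D3(BJ)/def2-SVP in the gas phase for the fluoro member, 0.4 kcal/mol, is higher than that for the pentafluoroethyl member, -3.9 kcal/mol.

Does the barrier go with the C9-C8 distance at the transition state in this pair?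

In this pair the lower barrier in electronic energy above the reactant at its lowest located minimum at ωB97M-V/def2-TZVP//B3LYP-D3(BJ)/def2-SVP in the gas phase goes with the longer C9-C8 distance at the transition state.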